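The forecaster pictured the step as drawn: `C1CC[CH:2]=[N+:8]([O-:6])C1.FC(F)(F)OC[C:4]#[CH:1]>>FC(F)(F)OC[C:4]1=[CH:1][C@H:2]2CCCC[N:8]2[O:6]1`. The step drawn here, read from left to right, is a 1,3-dipolar cycloaddition of a nitrone to an alkyne. Partner A is `[O-:6][N+:8]1=[CH:2]CCCC1`, which bears C2, O6 and N8, and partner B is `[CH:1]#[C:4]COC(F)(F)F`, which bears C1 and C4. In partner A, C2 and N8 belong to a six-membered ring, and O6 sits on N8. In partner B, C4 bears the trifluoromethoxymethyl group and C1 bears a hydrogen. Two bonds form, C2-C1 and O6-C4, while C2-N8 drops to a single bond and C1-C4 drops from a triple to a double bond. The product thus contains a new five-membered ring of O6, N8, C2, C1 and C4, fused to the six-membered ring.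

The forecaster reasoned that the trifluoromethoxymethyl group would be only a weak inductive perturbation across its methylene link. It judged that partner A would be a normal, unactivated dipole. The forecaster expected no strong polarisation from this pair. It reasoned that counting from the complex should raise the barrier, because that reference already contains stabilising attraction. The forecaster expected better orbital overlap at the terminal carbon C1. It expected C2-C1 to be the shorter of the two forming bonds at the transition state. The forecaster concluded that both forming bonds would stay distant from their final lengths and that the alkyne would bend only slightly, so the transition state would be early.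

How high is the saddle point? What follows is electronic energy at ωB97M-V/def2-TZVP on geometries from B3LYP-D3(BJ)/def2-SVP in the gas phase, with each barrier counted from the complex of the two partners, wherever nothing else is named. The path runs in one stage, through a saddle point with a single imaginary frequency of 372i cm-1. The calculation gives a 13.4 kcal/mol barrier above the complex of the two partners, in electronic energy at ωB97M-V/def2-TZVP//B3LYP-D3(BJ)/def2-SVP in the gas phase. The blind forecast of 17.0 kcal/mol for the barrier in electronic energy above the complex of the two partners at ωB97M-V/def2-TZVP//B3LYP-D3(BJ)/def2-SVP in the gas phase lies 3.6 kcal/mol over the calculated value. The step as a whole has a reaction energy of -45.0 kcal/mol between the minima at the two ends of the path, in electronic energy at ωB97M-V/def2-TZVP//B3LYP-D3(BJ)/def2-SVP in the gas phase.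

What does each partner pay to reach the saddle point? The electronic distortion energy of partner A at B3LYP-D3(BJ)/def2-SVP in the gas phase, 11.2 kcal/mol, is larger than that of partner B, 9.3 kcal/mol. Against this distortion stands an electronic interaction energy of -19.9 kcal/mol between the two distorted partners at the transition state at B3LYP-D3(BJ)/def2-SVP in the gas phase. Which pairing of frontier orbitals lies closer? The gap from the HOMO of partner A to the LUMO of partner B at B3LYP-D3(BJ)/def2-SVP, 5.7 eV, is smaller than the gap from the HOMO of partner B to the LUMO of partner A at B3LYP-D3(BJ)/def2-SVP, 7.5 eV.

How far apart do the reacting atoms stand at the saddle point? The optimised structure has C2-C1 measuring 2.16 Å at the transition state. The forecast of 2.20 Å for C2-C1 is 0.04 Å longer than the calculated value and counts as a hit. The second forming bond has O6-C4 measuring 2.16 Å. The forecast of 2.35 Å for O6-C4 is 0.19 Å longer than the calculated value. Once the ring has closed, the structure has C2-C1 measuring 1.52 Å at the product end of the path and O6-C4 measuring 1.37 Å.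

How much charge crosses between the partners, and how far have the bonds come? The bond orders are of Wiberg's kind, in the IAO basis and the charges are IAO charges, at B3LYP-D3(BJ)/def2-SVP. Partner A has given up 0.07 e of charge at the transition state, and partner B has taken up 0.07 e of charge at the transition state. In the bonds themselves, C2-C1 has made 35% of its change in bond order at the transition state, and O6-C4 has made 26% of its change in bond order. The two forming bonds have made 30% of their change in bond order on average, with a synchronicity of 0.86 at the transition state. The blind forecast that the transition state would be early holds: the saddle point is early.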